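In `[CH:7]#[N+:1][NH-:4].C1CC([CH:5]=[CH2:8])C1>>C1CC([C@@H:5]2[CH:7]=[N:1][NH:4][CH2:8]2)C1`, hydrogen atoms and one cyclobutyl ring are all that sit on the reacting atoms. As drawn, from left to right, this step is a 1,3-dipolar cycloaddition of a nitrile imine to an alkene.

What is each molecule? The nitrile imine `[CH:7]#[N+:1][NH-:4]` is a chain of three heavy atoms. C7 bears one hydrogen and is triple-bonded to N1, which carries a formal positive charge; N4, at the other end of the chain, bears one hydrogen and a formal negative charge. The alkene `C1CC([CH:5]=[CH2:8])C1` has two different ends. C5 bears one hydrogen and the cyclobutyl ring, a ring of four carbons, while C8 is a methylene end, joined to C5 by the double bond.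

Which end of one molecule is joined to which end of the other? The new bond C7-C5 joins the carbon end of the nitrile imine to the alkene carbon that bears the cyclobutyl ring. The new bond N4-C8 joins the nitrogen end to the methylene end. At the saddle point, the reacting atoms form a ring of five atoms.

What becomes of the bonds already present? C7-N1 drops to a double bond, and C5-C8 drops to a single bond. N1-N4 is drawn as a single bond on both sides of the arrow. The cyclobutyl ring has no bond on the list of changes.

What is new in the product? It holds a ring of five atoms and no formal charges. C5 now bears C7, C8, its hydrogen and the cyclobutyl ring, and it is drawn as a stereocentre.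

Counted from the separated molecules: electronic energies, gas phase, geometries from B3LYP-D3(BJ)/def2-SVP throughout. -1.1 kcal/mol: by so much this step's barrier moves from M06-2X/def2-TZVP, 9.3 kcal/mol, to ωB97M-V/def2-TZVP, 8.2 kcal/mol. Over 173 steps of the class, computed alike, that change has a median of -1.2 kcal/mol; its middle eight tenths run from -1.7 kcal/mol to -0.7 kcal/mol: this step lies inside that span. In eight of ten or more of these steps the class's median, added to the barrier at M06-2X/def2-TZVP, gave the barrier at ωB97M-V/def2-TZVP to within 0.5 kcal/mol: on a next step of the class computed alike allow for that much. For this step the sum is 8.1 kcal/mol and the barrier at ωB97M-V/def2-TZVP 8.2 kcal/mol: 0.1 kcal/mol apart, within the allowance.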